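A: In `C[N:8](C)[CH2:2][C:7](N)(N)[OH:1]`, C7 carries a hydroxyl group and two amino groups, and it has no hydrogen of its own. Next to it stands C2, a methylene carbon that holds the dimethylamino group through N8, and N8 bears two methyl groups.

B: And what stands on the far side of the arrow?

A: `C[N:8](C)[C:7](N)(N)[CH2:2][OH:1]`. Now C7 carries the two amino groups and the dimethylamino group, and C2 carries the hydroxyl group. With the reacting atoms labelled, the step is `C[N:8](C)[CH2:2][C:7](N)(N)[OH:1]>>C[N:8](C)[C:7](N)(N)[CH2:2][OH:1]`.

B: Which bonds have to change to get from one structure to the other?

A: Four of them. C7-O1 breaks and C2-N8 breaks, while C7-N8 forms and C2-O1 forms. The carbon-carbon bond between the two centres is drawn in both structures, and the methyl and amino groups keep their bonds.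

B: So two groups trade places across one carbon-carbon bond. What would one expect from the structures alone?

A: The forecaster reasoned that the two amino groups on C7 would ease the loss of the hydroxyl group. It reasoned that N8 would then bridge from C2 toward C7.

B: Did it put the events at C2 in a sequence?

A: It expected C2-O1 to change before C2-N8 because the nitrogen would be held on both carbons.

B: And the shape of the whole path?

A: The forecaster expected two stages because O1 would leave C7 first and the rearrangement at C2 would come after.

B: Where along the path would the transition state sit?

A: The forecaster judged that it would sit roughly midway and be central.

B: What would such a rearrangement cost?

A: The forecaster reasoned that a cyclic arrangement with separated charges would be costly even with two amino groups on C7.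

B: Then to the calculation. What do the reacting atoms do there?

A: In the calculation the reacting atoms form a ring of four atoms at the transition state.

B: On what footing do the numbers stand?

A: The level is B3LYP-D3(BJ)/def2-SVP in the gas phase and the energies are given in electronic energy, unless something else is named; a barrier is counted from the minimum at the reactant end of the path. Bond orders are Wiberg bond orders in the IAO basis and charges are IAO charges.

B: Which distances do I watch along the path?

A: The two bonds that break and the two that form, each with its bond order. In the calculation, at 1% of the stretch of the path in which the bonds change the electronic energy at B3LYP-D3(BJ)/def2-SVP in the gas phase is 22.0 kcal/mol above the minimum at the reactant end of the path, with C7-N8 at 2.49 Å (bond order 0.02), C2-O1 at 2.29 Å (0.02), C7-O1 at 1.65 Å (0.75), C2-N8 at 1.44 Å (0.99).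

B: Where is the summit, and what do those four bonds look like there?

A: The transition state comes at 53% of the stretch of the path in which the bonds change. In the optimised structure, at 53% of the stretch of the path in which the bonds change the electronic energy at B3LYP-D3(BJ)/def2-SVP in the gas phase is 83.4 kcal/mol above the minimum at the reactant end of the path, with C7-N8 at 2.22 Å (bond order 0.15), C2-O1 at 1.88 Å (0.43), C7-O1 at 2.30 Å (0.10), C2-N8 at 1.95 Å (0.45). At 53% of that stretch the path is not yet at its end: the energy there lies 76.6 kcal/mol above the minimum at the product end of the path. The step carries a reaction energy of 6.8 kcal/mol in electronic energy between the minima at the two ends of the path at B3LYP-D3(BJ)/def2-SVP in the gas phase.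

B: What does that mean for the place of the saddle point on the path?

A: On the position of the saddle point, the blind forecast that the transition state would be central holds: judged by how far the bond changes have come, the transition state is central.

B: How high is the barrier, then?

A: The calculation gives a barrier of 83.4 kcal/mol in electronic energy above the minimum at the reactant end of the path at B3LYP-D3(BJ)/def2-SVP in the gas phase. Beside it stands a barrier of 85.9 kcal/mol in electronic energy above the minimum at the reactant end of the path at ωB97M-V/def2-TZVP//B3LYP-D3(BJ)/def2-SVP in the gas phase.

B: And the estimate of that height?

A: The blind forecast of 48.0 kcal/mol for the barrier in electronic energy above the minimum at the reactant end of the path at B3LYP-D3(BJ)/def2-SVP in the gas phase came out 35.4 kcal/mol too low.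

B: Do the four bonds change together or one after the other?

A: Take each bond at the point where it has gone through its own midpoint. C7-O1 is half changed at 24% of the stretch of the path in which the bonds change, and C2-N8 is half changed at 50% of that stretch. C2-O1 is half changed at 56% of that stretch, and C7-N8 is half changed at 75% of that stretch.

B: Which pairs can be ordered?

A: Along the path C2-O1 lags behind C7-O1. Along the path C7-N8 lags behind C7-O1, and along the path C7-N8 lags behind C2-N8.

B: What about the stages of the path?

A: The blind forecast that the path would run in two stages does not hold: along the path the bonds change in one stage.

B: And the sequence at C2?

A: The forecast that C2-O1 would change before C2-N8 along the path has the numbers leaning against it: they put C2-N8 ahead, though not by enough on every measure for a firm call.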